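A: In `CCO/[CH:3]=[CH:2]/[CH2:8][B:7](OC)OC>>CCO[C@@H:3]([CH:2]=[CH2:8])[B:7](OC)OC`, C3 carries the ethoxy group and sits at one end of a double bond to C2. C8 is a methylene end, and B7 on it carries two methoxy groups.

B: And what must change?

A: B7-C3 forms and B7-C8 breaks. C2-C3 drops to a single bond, and C8-C2 rises to a double bond. The step drawn here, read from left to right, is a 1,3-borotropic shift of an allylboron compound.

B: What would one expect for the height of the barrier from those groups alone?

A: The forecaster reasoned that the two methoxy groups would donate into the empty boron orbital and damp its Lewis acidity. It reasoned that boron would have to stretch well away from its old carbon to reach the new one. The forecaster argued that the ethoxy group would help the incoming boron somewhat and would also make the starting material comfortable.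

B: And the energy of the product?

A: The forecaster reasoned that the reactant would enjoy a trans-disubstituted double bond conjugated with the oxygen lone pair. It reasoned that the product would lose that conjugation and keep a less substituted terminal double bond. The forecaster judged that oxygen next to boron would fail to repay that loss. It concluded that the step would be uphill.

B: Now the calculation.

A: Unless something else is named, an energy here is an electronic energy at ωB97M-V/def2-TZVP on geometries from B3LYP-D3(BJ)/def2-SVP in the gas phase and a barrier is counted from the minimum at the reactant end of the path. The calculation gives the shift a barrier of 42.1 kcal/mol above the minimum at the reactant end of the path, in electronic energy at ωB97M-V/def2-TZVP//B3LYP-D3(BJ)/def2-SVP in the gas phase. The blind forecast of 30.0 kcal/mol for the barrier in electronic energy above the minimum at the reactant end of the path at ωB97M-V/def2-TZVP//B3LYP-D3(BJ)/def2-SVP in the gas phase lies 12.1 kcal/mol under the calculated value.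

B: Start from that bare electronic energy and add the thermal terms. What comes first?

A: With zero-point energy, the saddle point shows a barrier of 41.2 kcal/mol above the minimum at the reactant end of the path, in electronic energy with zero-point energy at ωB97M-V/def2-TZVP//B3LYP-D3(BJ)/def2-SVP in the gas phase. Enthalpy gives a barrier of 40.5 kcal/mol above the minimum at the reactant end of the path, in enthalpy at ωB97M-V/def2-TZVP//B3LYP-D3(BJ)/def2-SVP in the gas phase.

B: And free energy?

A: The harmonic treatment gives a barrier of 43.9 kcal/mol above the minimum at the reactant end of the path, in free energy (harmonic, 1 atm) at ωB97M-V/def2-TZVP//B3LYP-D3(BJ)/def2-SVP in the gas phase. Low modes after Grimme give a barrier of 42.7 kcal/mol above the minimum at the reactant end of the path, in free energy (low modes after Grimme, 1 atm) at ωB97M-V/def2-TZVP//B3LYP-D3(BJ)/def2-SVP in the gas phase.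

B: What is a standard state, for a dissolved species?

A: It is the reference concentration to which a species' free energy is referred.

B: And with the molar reference?

A: The harmonic treatment now shows a barrier of 43.9 kcal/mol above the minimum at the reactant end of the path, in free energy (harmonic, 1 M) at ωB97M-V/def2-TZVP//B3LYP-D3(BJ)/def2-SVP in the gas phase. The Grimme treatment shows a barrier of 42.7 kcal/mol above the minimum at the reactant end of the path, in free energy (low modes after Grimme, 1 M) at ωB97M-V/def2-TZVP//B3LYP-D3(BJ)/def2-SVP in the gas phase.

B: Same geometries, other levels?

A: The barrier in electronic energy above the minimum at the reactant end of the path in the gas phase, always with the saddle point and the minima on both sides as optimised at B3LYP-D3(BJ)/def2-SVP, comes to 42.6 kcal/mol at B3LYP-D3(BJ)/def2-SVP, 43.5 kcal/mol at B3LYP-D3(BJ)/6-31G(d), 40.2 kcal/mol at M06-2X/def2-TZVP, 42.6 kcal/mol at ωB97X-D/6-311+G(d,p) and 42.1 kcal/mol at ωB97M-V/def2-TZVP.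

B: And each against the geometry's own level?

A: First, with B3LYP-D3(BJ)/def2-SVP as the reference, B3LYP-D3(BJ)/6-31G(d)//B3LYP-D3(BJ)/def2-SVP moves the barrier, counted from the minimum at the reactant end of the path, by no more than 0.9 kcal/mol, in electronic energy in the gas phase: the two values count as about the same. Next, with B3LYP-D3(BJ)/def2-SVP as the reference, M06-2X/def2-TZVP//B3LYP-D3(BJ)/def2-SVP gives a barrier, counted from the minimum at the reactant end of the path, that is 2.4 kcal/mol lower, in electronic energy in the gas phase. Then, from B3LYP-D3(BJ)/def2-SVP to ωB97X-D/6-311+G(d,p)//B3LYP-D3(BJ)/def2-SVP the barrier, counted from the minimum at the reactant end of the path, moves by 0.0 kcal/mol: the two values count as about the same; both barriers are in electronic energy in the gas phase.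

B: Where does the step lead?

A: The step ends at a 6.1 kcal/mol reaction energy between the minima at the two ends of the path, in electronic energy at ωB97M-V/def2-TZVP//B3LYP-D3(BJ)/def2-SVP in the gas phase. The geometry's own level gives a 5.9 kcal/mol reaction energy between the minima at the two ends of the path, in electronic energy at B3LYP-D3(BJ)/def2-SVP in the gas phase. The blind forecast of 5.0 kcal/mol for the reaction energy in electronic energy between the minima at the two ends of the path at ωB97M-V/def2-TZVP//B3LYP-D3(BJ)/def2-SVP in the gas phase lies 1.1 kcal/mol under the calculated value and counts as a hit.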